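Three groups flank the reacting atoms in `CC(C)C[C:7]#[N+:5][CH-:2]/[C:9](C)=[N:1]/C>>CC(C)C[c:7]1[n:1](C)[c:9](C)[cH:2][n:5]1`: an isobutyl group on C7, a methyl group on C9 and a methyl group on N1. As drawn, from left to right, this step is a ring closure of a C-imidoyl nitrile ylide to an imidazole.

The reactant is an open chain whose labelled atoms run in the sequence C7, N5, C2, C9, N1. At one end stands C7, which is attached through a methylene carbon to the isobutyl group's branch point and is joined to N5 by a triple bond. N5 carries the formal positive charge and bears nothing beyond its two neighbours in the chain. C2 carries the formal negative charge and bears one hydrogen, the only hydrogen on any of the labelled atoms. C2 is joined to C9 by a single bond. C9 bears its methyl group and is joined by a double bond to N1, the other end of the chain, which bears the second methyl group.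

Four bonds change between these atoms. C7-N1 forms, and this new bond joins the two ends of the chain. C9-N1 drops to a single bond. C2-C9 rises to a double bond. C7-N5, a triple bond in the reactant, stands as a double bond in the drawn product. The product is a neutral five-membered ring in which N1 bears its methyl group between C7 and C9, and N5 is a ring nitrogen with two ring neighbours and the formal charge gone.

Both barriers are electronic energies in the gas phase, counted from the reactant at its lowest located minimum, on geometries from B3LYP-D3(BJ)/def2-SVP. This step's barrier reads 2.5 kcal/mol at B3LYP-D3(BJ)/def2-SVP and 1.9 kcal/mol at B3LYP-D3(BJ)/def2-TZVP, a move by -0.6 kcal/mol. Among the 40 steps of its class computed alike the median move is +0.4 kcal/mol; between -0.1 kcal/mol and +0.7 kcal/mol lie eight of ten: this step lies under the lower end of that span. A small median move, +0.4 kcal/mol: what counts on a next step of this class computed alike is the allowance, 0.5 kcal/mol around the barrier at B3LYP-D3(BJ)/def2-SVP with the median added: it held in eight of ten or more of these steps. On this step itself 2.5 kcal/mol with the median added gives 2.9 kcal/mol, 1.0 kcal/mol from the 1.9 kcal/mol at B3LYP-D3(BJ)/def2-TZVP: outside that allowance; with nothing added the two barriers lie 0.6 kcal/mol apart; this step is one of the 40 steps counted.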